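`c1c(cccc1)-c1[s:4][c:5]([NH:3][C:2]([CH2:6]CC)=[O:7])c(c1)C(N)=O`

The part that moves is the bond C2-N3, which ties the carbonyl carbon of the acyl chain to the nitrogen on the thiophene ring.

`c1c(cccc1)-c1[s:4][c:5]([NH:3][C:2]([CH2:6]CC)=[O:7])c(c1)C(N)=O`

What happens here is a turn around the carbon-nitrogen bond of an N-aryl amide. The ring carries a carboxamide on the carbon beside C5 and a phenyl group on the carbon beside S4, while H3 sits on N3 and O7 on C2. OrbMol v2 (a neural network potential) gave both energies and geometries.

The forecaster read the start as the usual trans amide, with O7 on the thiophene side beside S4 in a favourable contact and H3 reaching the other way into a hydrogen bond with the oxygen of the ring carboxamide. That arrangement held the unit flat and well conjugated, which suggested a deep minimum. Turning about C2-N3 had to break the overlap between the nitrogen lone pair and the carbonyl, yet the electron-poor ring already shared that lone pair, so the forecaster placed the barrier below that of an ordinary secondary amide. The ring could stay put during the turn, leaving the hydrogen bond from H3 largely intact, and the saddle point seemed to pay mainly for lost resonance and the lost contact with sulfur. For the end, the forecaster saw the ring facing C6, with strain between ring and chain and the sulfur contact gone, and placed the end above the start. At the saddle point the forecaster also pictured the nitrogen going pyramidal and C2-N3 stretching as it lost its double-bond character.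

Here is what the calculation found. Values are gas-phase electronic energy, counted from the starting form. The turn costs a barrier of 18.6 kcal/mol. The path started from a single initial conformer. The forecast of 16.0 kcal/mol for the barrier lay 2.6 kcal/mol too low. The profile also holds 10.7 kcal/mol for the reverse step. The end lies 7.9 kcal/mol above the start. On end minus start the forecaster named 5.0 kcal/mol, which is 2.9 kcal/mol too low.

Now follow the atoms. C5 and H3 trade places: C5 is on the side of O7 at the start, H3 at the end. The torsion angle O7-C2-N3-H3 moves from about 180° through 70° at the transition state to about 5°. At the saddle point the torsion O7-C2-N3-C5 comes to -71°; it is about 0° at the start and about 180° at the end. At the transition state C5 and H3 straddle the carbonyl plane and lean toward O7. C2-N3 is 1.45 Å in the transition structure, against 1.37 Å at the start and 1.39 Å at the end. The guess of 1.43 Å for the axis at the saddle point proved 0.02 Å too short. The sum of the three bond angles at N3 is 360° at the start, about 350° at the transition state and 360° at the end. The tilt about N3-C5, counted from flat, goes from about 0° at the start to about 30° at the saddle and to about 15° at the end. C2-O7 measures 1.20 Å at the saddle, against 1.22 Å at the start and 1.21 Å at the end. At the transition state C2-C6 is 1.50 Å; it is 1.51 Å at the start and 1.51 Å at the end. The potential stands in for ωB97M-V/def2-TZVPD. C6-C2 turns as well on the way. Just one of the two paths over the top was calculated.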